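A methyl group and a silicon atom bearing a cyclopentyl group flank the carbonyl carbon in the reaction as drawn, `C[C:4](=[O:9])[SiH2:7]C1CCCC1>>C[C:4][O:9][SiH2:7]C1CCCC1`. As drawn, from left to right, this step is a 1,2-shift of silicon from carbon to oxygen in an acylsilane. In the reactant, C4 has three neighbours: the methyl carbon, O9 and Si7. O9 is doubly bonded to C4 and has no other neighbour. Si7 has four neighbours: C4, two hydrogens and one ring carbon of the cyclopentyl group. The cyclopentyl group is a saturated ring of five carbons. Reactant and product are isomers and carry no formal charge: one molecule enters the step and one leaves it, with every atom kept. Three atoms react, and they are the labelled ones: C4, O9 and Si7. Three bonds among them change. Si7-C4 breaks. Si7-O9 forms. C4-O9 drops to a single bond. The methyl group stays on C4, and the two hydrogens and the cyclopentyl group stay on Si7; the bonds that hold these groups are the same on both sides of the reaction. In the product, the new Si7-O9 bond places O9 as a bridge between C4 and Si7. C4 now bears the methyl group and O9 and nothing else, and as drawn it is a carbene carbon. Si7 again has four neighbours, with O9 in the place of C4.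
Geometries from B3LYP-D3(BJ)/def2-SVP; on them electronic energies in the gas phase, barriers from the reactant at its lowest located minimum. -3.5 kcal/mol: by so much this step's barrier moves from B3LYP-D3(BJ)/def2-SVP, 36.8 kcal/mol, to B3LYP-D3(BJ)/def2-TZVP, 33.3 kcal/mol. Eight of ten of the 41 steps of its class computed alike show a move between -3.9 kcal/mol and -3.2 kcal/mol, with a median of -3.6 kcal/mol: this step lies inside that span. What to allow for on a next step of this class computed alike: 0.4 kcal/mol around the barrier at B3LYP-D3(BJ)/def2-SVP with the class's median added, as in eight of ten or more of these steps. On this step itself 36.8 kcal/mol with the median added gives 33.2 kcal/mol, 0.1 kcal/mol from the 33.3 kcal/mol at B3LYP-D3(BJ)/def2-TZVP: within that allowance; without the median added the miss is 3.5 kcal/mol; this step is itself among the 41 steps counted.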